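An acetyl group and a cyanomethyl group sit on the four-membered ring of `CC(=O)[N:7]1[CH:4]=[C:6](CC#N)[CH2:2]1>>CC(=O)/[N:7]=[CH:4]/[C:6](CC#N)=[CH2:2]`. The acetyl group stands on N7, and the cyanomethyl group stands on C6, the neighbour of C2. C4 bears one hydrogen and C2 bears two.

As drawn, from left to right, this step is a ring opening of N-acyl-2-azetines to N-acyl-1-azadienes.

One bond breaks: N7-C2. The drawn product shows the rest of the change. N7-C4 rises to a double bond, C6-C2 rises to a double bond, and C4-C6 drops to a single bond.

How far has N7-C2 stretched at the saddle point? The path opens with N7-C2 measuring 1.48 Å at the reactant end of the path, and the saddle point has N7-C2 measuring 2.06 Å at the transition state, with a single imaginary frequency of 628i cm-1.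

How much of that bond remains there, and where do its neighbours stand? The bond orders are of Wiberg's kind, in the IAO basis and the charges are IAO charges, at B3LYP-D3(BJ)/def2-SVP. The breaking bond shows an N7-C2 bond order of 0.56 at the transition state, and N7-C2 has covered 46% of the way to its product bond order. Around it, the calculation has an N7-C4 bond order of 1.41, a C6-C2 bond order of 1.32 and a C4-C6 bond order of 1.47. This is a central transition state, and along the path the bonds change in one stage.

Does either end of the breaking bond take up charge? The calculation has N7 with a charge of -0.16 e at the reactant end of the path, then N7 with a charge of -0.24 e at the transition state. At the other end it has C2 with a charge of -0.13 e at the reactant end of the path, then C2 with a charge of -0.12 e at the transition state.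

How high is the climb to this saddle point? For that question, what follows is electronic energy at ωB97M-V/def2-TZVP on geometries from B3LYP-D3(BJ)/def2-SVP in the gas phase, with each barrier counted from the reactant at its lowest located minimum, wherever nothing else is named. The step has a barrier of 38.4 kcal/mol in electronic energy above the reactant at its lowest located minimum at ωB97M-V/def2-TZVP//B3LYP-D3(BJ)/def2-SVP in the gas phase.

Does a surrounding medium move that barrier? Here is one case: at B3LYP-D3(BJ)/def2-SVP, in electronic energy, the SMD (solvation model based on density) continuum model of acetonitrile in place of the gas phase moves the barrier, counted from the reactant at its lowest located minimum, by 0.2 kcal/mol: the two values count as about the same.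

Where does the step end? The balance for the opened chain is a reaction energy that comes to -12.9 kcal/mol in electronic energy between the reactant and the product, each at its lowest located minimum at ωB97M-V/def2-TZVP//B3LYP-D3(BJ)/def2-SVP in the gas phase.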